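The question: which bonds have to be made and broken in `COC[C:8](COC)=[C:9]=O.CO[C:7]#[CH:4]>>COC[C:8]1(COC)[C:9](=O)[CH:4]=[C:7]1OC`, and what stands on each reacting atom? As drawn, from left to right, this step is a [2+2] cycloaddition of a ketene with an alkyne to a cyclobutenone. The bonds to be made are C8-C7 and C9-C4, each joining one carbon of the ketene to one carbon of the alkyne. C8-C9 drops to a single bond. C4-C7, a triple bond in the alkyne, is a double bond in the product. The ketene is `COC[C:8](=[C:9]=O)COC`: C9 stands between C8 and the oxygen, doubly bonded to each, and C8 carries two methoxymethyl groups. The alkyne is `[CH:4]#[C:7]OC`: C7 carries a methoxy group through its oxygen, and C4 is the terminal carbon with one hydrogen. The product is `COC[C:8]1(COC)[C:9](=O)[CH:4]=[C:7]1OC`, whose four-membered ring holds C8, C9, C4 and C7 in that order. The new bonds place the methoxy-bearing C7 next to C8, and the carbonyl carbon C9 next to the hydrogen-bearing C4. Every barrier here is an electronic energy at B3LYP-D3(BJ)/def2-SVP; as its zero a barrier has the separated molecules; a solvent model enters by single points alone, on the geometries optimised in the gas phase. In the gas phase this step's barrier is 12.1 kcal/mol; in a conductor-like polarizable continuum model of acetonitrile it is 10.3 kcal/mol, and the shift is -1.8 kcal/mol. In the class as counted, 80 steps, the shifts centre on a median of -1.7 kcal/mol, with eight of ten inside -3.2 kcal/mol to -0.4 kcal/mol; this step, itself counted, lies within that span. Should a further step of the class come up, the estimate of the barrier in the conductor-like model of acetonitrile is the value in the gas phase less 1.7 kcal/mol, plus or minus 1.5 kcal/mol, the span's greatest distance from the median; that margin is on the change of medium alone; with 1.5 kcal/mol of margin on 1.7 kcal/mol, eight cases of ten share the sign of the shift, while its size runs from -3.2 kcal/mol to -0.4 kcal/mol. Worked through for this step, 12.1 kcal/mol less 1.7 kcal/mol equals 10.4 kcal/mol, and the calculation in the conductor-like model of acetonitrile has 10.3 kcal/mol, so that 0.1 kcal/mol lies between the two, inside the margin; had nothing been taken off, 1.8 kcal/mol would lie between the two.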